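The forecaster could see the two structures, the bonds that change, the level and the medium; it could see no number of the calculation.

As drawn, from left to right, this step is a 1,3-dipolar cycloaddition of an azomethine imine to an alkyne.

Partner A is `[CH2:1]=[N+:9](C)[N-:5]C(C)=O`, which bears C1, N5 and N9, and partner B is `[CH:4]#[C:6]C1CC1`, which bears C4 and C6. What do the drawings fix? N5 carries the formal negative charge and the acetyl group. N9 carries the formal positive charge, the methyl group and the double bond to the methylene carbon C1. In partner B, C4 is the terminal alkyne carbon and C6 carries the cyclopropyl group. C1-C6 and N5-C4 are the two bonds that form, C1-N9 drops to a single bond, and C6-C4 drops to a double bond. The drawn product has a five-membered ring.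

How high should the barrier be? The forecaster reasoned that the acetyl group on N5 would draw the negative charge of the dipole into the carbonyl and temper its nucleophilicity. It reasoned that this would raise the barrier. The forecaster judged the alkyne to be only weakly activated, and it argued that the linear triple bond must bend. The forecaster inferred a figure for the barrier from these points.

How long should the two new bonds be at the transition state? The forecaster reasoned that the larger dipole coefficient on C1 would make C1-C6 the shorter of the two. It expected N5-C4 to be the longer one, with the cyclopropyl group on C6 pushing the alkyne into a slanted approach.

What should the saddle point look like as a whole? The forecaster pictured forming bonds still beyond bonding distance and a triple bond that had only begun to bend. It concluded that the transition state would be central.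

Now the calculation, beginning with the height of the barrier. The level is B3LYP-D3(BJ)/def2-TZVP//B3LYP-D3(BJ)/def2-SVP in the gas phase and the energies are given in electronic energy, unless something else is named; a barrier is counted from the complex of the two partners. The barrier in electronic energy above the complex of the two partners in the gas phase, always with the saddle point and the minima on both sides as optimised at B3LYP-D3(BJ)/def2-SVP, comes to 11.7 kcal/mol at B3LYP-D3(BJ)/def2-SVP, 11.3 kcal/mol at B3LYP-D3(BJ)/6-31G(d), 13.4 kcal/mol at M06-2X/6-31G(d), 10.3 kcal/mol at PBE0-D3(BJ)/def2-SVP and 13.9 kcal/mol at B3LYP-D3(BJ)/def2-TZVP. The blind forecast of 17.0 kcal/mol for the barrier in electronic energy above the complex of the two partners at B3LYP-D3(BJ)/def2-TZVP//B3LYP-D3(BJ)/def2-SVP in the gas phase lies 3.1 kcal/mol over the calculated value.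

Next come the new bonds at the saddle point, which has a single imaginary frequency of 327i cm-1. C1-C6 makes up 73% of the stretching of the two forming bonds in the imaginary mode, and N5-C4 makes up 27% of the stretching of the two forming bonds in the imaginary mode. The optimised structure places C1-C6 at 2.28 Å at the transition state. The forecast of 2.25 Å for C1-C6 is 0.03 Å shorter than the calculated value and counts as a hit. On the nitrogen side, the same structure has N5-C4 at 2.27 Å; the forecast of 2.40 Å for N5-C4 is 0.13 Å longer than the calculated value and counts as a hit. The path ends with C1-C6 at 1.52 Å at the product end of the path and N5-C4 at 1.40 Å.

How does the path run from end to end? Along the path the bonds change in one stage. Its balance is a reaction energy of -52.3 kcal/mol in electronic energy between the minima at the two ends of the path at B3LYP-D3(BJ)/def2-TZVP//B3LYP-D3(BJ)/def2-SVP in the gas phase.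

How much charge has crossed between the partners at the saddle point? The charges are IAO charges and the bond orders are of Wiberg's kind, in the IAO basis, at B3LYP-D3(BJ)/def2-SVP. Partner A has given up 0.04 e of charge at the transition state, and partner B has taken up 0.04 e of charge at the transition state.

And the bonds themselves? The bond order of C1-C6 at the transition state, 0.28, and that of N5-C4, 0.26, are about the same. The two bonds already present in the partners carry a bond order of 1.45 for C1-N9 at the transition state and a bond order of 2.52 for C6-C4.

How far have the two new bonds come? C1-C6 has made 28% of its change in bond order, and N5-C4 has made 22% of its change in bond order. The two forming bonds have made 25% of their change in bond order on average. The blind forecast that the transition state would be central does not hold: the saddle point is early.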